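`FC(F)[C:8]#[N+:9][S-:7].C[C:1](c1ncco1)=[O:4]>>C[C@@:1]1(c2ncco2)[S:7][N:9]=[C:8](C(F)F)[O:4]1`

`FC(F)(F)[C:8]#[N+:9][S-:7].C[C:1](c1ncco1)=[O:4]>>C[C@:1]1(c2ncco2)[S:7][N:9]=[C:8](C(F)(F)F)[O:4]1`

The pair shown is made of two reactions of a single class: from left to right as drawn, a 1,3-dipolar cycloaddition of a nitrile sulfide to a carbonyl group each time.

Both reactions start from the same ketone, `C[C:1](=[O:4])c1ncco1`, whose carbonyl carbon C1 carries a methyl group and an oxazole ring, with O4 double-bonded to C1. Opposite it on the left-hand side of each reaction stands a nitrile sulfide: C8 is triple-bonded to N9, N9 bears a positive formal charge, and the terminal sulfur S7 bears a negative one. The right-hand side of each reaction is a single molecule with a five-membered ring made of C1, S7, N9, C8 and O4. Two bonds are new there: C8-O4 forms and S7-C1 forms. As drawn, no bond is lost outright. O4-C1 drops to a single bond, and C8-N9, triple on the left-hand side, is double on the right-hand side. The formal charges on N9 and S7 are gone.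

The one group that is changed is the one on C8: the difluoromethyl member has a difluoromethyl group there, the trifluoromethyl member a trifluoromethyl group. On the left-hand side this group is bonded directly to C8, an atom whose bonds change. On the right-hand side it is bonded to the same atom, now a ring carbon between O4 and N9. The atom that differs between the two groups, a hydrogen in the difluoromethyl member and a fluorine in the trifluoromethyl member, is bonded to the group's own carbon, next to C8.

A difference of 1.0 kcal/mol or less is too close to call; above that, the lower reaction energy is the more negative or less positive one; only the medium changes; the reaction energies stay electronic and at B3LYP-D3(BJ)/def2-SVP; structures are not part of the comparison: reactants and products are the gas-phase ones in both media; right-hand side less left-hand side, taken between the separate, relaxed molecules of the two sides: that is either member's reaction energy.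

The difluoromethyl member has a reaction energy of -34.4 kcal/mol in the gas phase, the trifluoromethyl member one of -35.0 kcal/mol; neither is named as the lower, since 0.6 kcal/mol is too close to call.

Taken in a conductor-like polarizable continuum model of toluene, the reaction energy is -32.4 kcal/mol in the difluoromethyl member's case and -33.7 kcal/mol in the trifluoromethyl member's: a difference of 1.3 kcal/mol, and the trifluoromethyl member lies lower.

The difference, the trifluoromethyl member's reaction energy less the difluoromethyl member's, is what a formal exchange would cost or give: the trifluoromethyl member's reaction forwards together with the difluoromethyl member's backwards.

The step from the gas phase to the conductor-like model of toluene changes the reaction energy of the difluoromethyl member by +2.0 kcal/mol and that of the trifluoromethyl member by +1.3 kcal/mol; the difference between the two changes by 0.7 kcal/mol, from -0.6 kcal/mol to -1.3 kcal/mol.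

In this class, where 38 pairs of 36 reactions are counted, a pair's difference changes by a median of 0.9 kcal/mol, against 2.4 kcal/mol for a reaction energy alone, both as sizes; in eight pairs out of ten the change is 1.4 kcal/mol or less; ranking is possible in the gas phase for 31 pairs: in the conductor-like model of toluene the ranking comes out the same in 29, opposite in none, too close to call in 2; this pair was itself counted.

In the case of one more pair from this class, the difference in the gas phase is kept as the estimate in the conductor-like model of toluene, with 1.4 kcal/mol either way covering eight cases out of ten; the lower member stays the lower in 29 of 31 pairs that can be ranked; the 0.9 kcal/mol of a difference compares with 2.4 kcal/mol for a reaction energy on its own: at least double; whether the continuum model is right in itself, these counts do not say.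

The rule, applied to this pair, misses by 0.7 kcal/mol, within the 1.4 kcal/mol allowed; the call is too close in the gas phase; in the conductor-like model of toluene the lower reaction energy belongs to the trifluoromethyl member.

How often such an estimate holds was counted on some computed cases of the class; for further cases it may hold less often.

The gas-phase reaction energies are better taken from ωB97M-V/def2-TZVP, which on the same geometries gives -43.3 kcal/mol for the difluoromethyl member and -44.4 kcal/mol for the trifluoromethyl member.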